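On the left of `C[CH:5]=[N+:2]=[N-:7].CCS[CH:1]=[CH2:9]>>CCS[C@H:1]1[N:7]=[N:2][C@@H:5](C)[CH2:9]1`, C5 carries a methyl group and one hydrogen and is bonded to N2, the central nitrogen, while N7 is the terminal nitrogen. The formal plus charge stands on N2 and the formal minus charge on N7. In the other molecule an ethylthio group stands on C1, and C9 is the methylene end of the carbon-carbon double bond.

What has to happen at these atoms? As drawn, two bonds form, C5-C9 and N7-C1, and they link the two molecules into a five-membered ring of C1, N7, N2, C5 and C9. C5-N2 drops to a single bond, and C9-C1 drops to a single bond. In the ring, the methyl group stands on C5 and the ethylthio group on C1, and a double bond joins N2 and N7. The step drawn here, read from left to right, is a 1,3-dipolar cycloaddition of a diazo compound to an alkene.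

How high is the barrier of this step, and what is its reaction energy? The saddle point and the minima on both sides were optimised at B3LYP-D3(BJ)/def2-SVP in the gas phase, and every other level named here is a single point on those geometries. Unless the sentence names something else, read every energy as electronic energy at B3LYP-D3(BJ)/def2-SVP in the gas phase and every barrier as measured from the separated molecules. The calculation gives a barrier that comes to 9.3 kcal/mol above the separated molecules, in electronic energy at B3LYP-D3(BJ)/def2-SVP in the gas phase. The step itself carries a reaction energy that comes to -36.3 kcal/mol between the separate, relaxed molecules of the two sides, in electronic energy at B3LYP-D3(BJ)/def2-SVP in the gas phase.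

What number stands for the barrier when the dispersion term is left out of the energy? This single point comes out with a barrier that comes to 16.9 kcal/mol above the separated molecules, in electronic energy at B3LYP/def2-SVP//B3LYP-D3(BJ)/def2-SVP in the gas phase. At B3LYP-D3(BJ)/def2-SVP, in electronic energy, the D3(BJ) dispersion term lowers the barrier, counted from the separated molecules, by 7.6 kcal/mol. For the step, the same single point returns a reaction energy that comes to -29.4 kcal/mol between the separate, relaxed molecules of the two sides, in electronic energy at B3LYP/def2-SVP//B3LYP-D3(BJ)/def2-SVP in the gas phase.

What barrier belongs to ωB97X-D/6-311+G(d,p) on these geometries? That single point comes out with a barrier that comes to 13.0 kcal/mol above the separated molecules, in electronic energy at ωB97X-D/6-311+G(d,p)//B3LYP-D3(BJ)/def2-SVP in the gas phase. Going from B3LYP-D3(BJ)/def2-SVP to ωB97X-D/6-311+G(d,p)//B3LYP-D3(BJ)/def2-SVP, in electronic energy in the gas phase, raises the barrier, counted from the separated molecules, by 3.7 kcal/mol. For the step, the same single point returns a reaction energy that comes to -41.3 kcal/mol between the separate, relaxed molecules of the two sides, in electronic energy at ωB97X-D/6-311+G(d,p)//B3LYP-D3(BJ)/def2-SVP in the gas phase.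

And what belongs to ωB97X-D/def2-TZVP, the same functional in another basis set? Here the calculation has a barrier that comes to 15.1 kcal/mol above the separated molecules, in electronic energy at ωB97X-D/def2-TZVP//B3LYP-D3(BJ)/def2-SVP in the gas phase. Going from B3LYP-D3(BJ)/def2-SVP to ωB97X-D/def2-TZVP//B3LYP-D3(BJ)/def2-SVP, in electronic energy in the gas phase, raises the barrier, counted from the separated molecules, by 5.8 kcal/mol. The step carries a reaction energy that comes to -38.4 kcal/mol between the separate, relaxed molecules of the two sides, in electronic energy at ωB97X-D/def2-TZVP//B3LYP-D3(BJ)/def2-SVP in the gas phase.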